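`CC(C)/[CH:8]=[S+:7]/[O-:6].COC(=O)C[C:5]#[C:3]C`

An isopropyl group and one hydrogen sit on C8, a methyl group sits on C3, and a methylene bearing a methyl ester sits on C5, as the reaction shows: `CC(C)/[CH:8]=[S+:7]/[O-:6].COC(=O)C[C:5]#[C:3]C>>COC(=O)C[C:5]1=[C:3](C)[O:6][S:7][C@H:8]1C(C)C`.

The step drawn here, read from left to right, is a 1,3-dipolar cycloaddition of a sulfine (a thiocarbonyl oxide) to an alkyne. This sulfine has two forms, and this step starts from the one with the larger group on carbon across from the oxygen; its barrier and reaction energy count from that form alone.

What does each molecule bring to the step? The sulfine has a carbon-sulfur double bond between C8 and S7, with a positive formal charge on S7 and a negative formal charge on O6. The alkyne has its triple bond between C5 and C3, and the methylene separates C5 from the ester carbonyl.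

Which bonds change? C8-C5 forms, joining the isopropyl-bearing carbon to the alkyne carbon on the methylene side. O6-C3 forms, joining the oxygen to the alkyne carbon with the methyl group. C8-S7 drops to a single bond, and C5-C3 drops to a double bond.

What does the product contain? A five-membered ring closes through C5, C3, O6, S7 and C8, with the C5-C3 double bond inside it. Neither formal charge remains. C8 has four different neighbours and is drawn with one configuration.

The zero of every barrier is the separated molecules; every structure stays as optimised in the gas phase; a solvent model changes the energy alone; every barrier here is an electronic energy at B3LYP-D3(BJ)/def2-SVP. In the gas phase this step's barrier is 9.8 kcal/mol; in a conductor-like polarizable continuum model of acetonitrile it is 14.8 kcal/mol: a change of +5.0 kcal/mol. Taking the 695 counted steps of the class together, the same change of medium shifts the barrier by +3.1 kcal/mol in the median, and by +1.5 kcal/mol to +4.2 kcal/mol in eight of ten; this step is one of the counted; it lies above that span. When a further step of the class is taken up, add 3.1 kcal/mol to its barrier in the gas phase to estimate the one in the conductor-like model of acetonitrile; the margin that goes with the estimate is 1.6 kcal/mol (so far does the span reach from its median); the margin tells how well the one medium's barrier can stand in for the other's, nothing on the continuum model's accuracy; more than half of the median shift is margin here (1.6 kcal/mol of 3.1 kcal/mol): the direction carries to a further step, the size much less so. This step's barrier by the rule is 9.8 kcal/mol plus 3.1 kcal/mol, which is 12.9 kcal/mol, beside 14.8 kcal/mol computed in the conductor-like model of acetonitrile; the gap, 1.9 kcal/mol, lies outside the margin; had nothing been added, 5.0 kcal/mol would lie between the two. A basis as small as def2-SVP describes oxidised sulfur poorly. This step's gas-phase barrier is better taken from ωB97M-V/def2-TZVP, which on the same geometries gives 21.0 kcal/mol.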